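In `COC[N:8]=[N+:4]=[N-:1].CC(=O)[C:5](C)=[CH2:6]>>COC[N:8]1[N:4]=[N:1][C@:5](C)(C(C)=O)[CH2:6]1`, N8 carries a methoxymethyl group, while N1 is the open end of a chain of three nitrogens. N4 is the middle nitrogen of that chain; as drawn, it bears the positive charge and N1 the negative one. C6 is the methylene end of the double bond, and its neighbour C5 carries a methyl group and an acetyl group. Partner A is `COC[N:8]=[N+:4]=[N-:1]`, which bears N1, N4 and N8, and partner B is `[CH2:6]=[C:5](C)C(C)=O`, which bears C5 and C6.

As drawn, from left to right, this step is a 1,3-dipolar cycloaddition of an azide to an alkene.

Which bonds have to change? Two bonds form, N8-C6 and N1-C5. N8-N4 drops to a single bond, and C6-C5 drops to a single bond. The product carries a five-membered ring.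

What should the structures lead one to expect? The forecaster reasoned that partner A would donate into the vacant orbital of partner B. It expected that orbital to be concentrated on C6. The forecaster reasoned that a bond to C5 would cost more than a bond to the exposed C6. It concluded that N8-C6 would be further along than N1-C5 at the transition state. It guessed a distance for each bond, with N1-C5 the longer one. The forecaster reasoned that the methyl group on C5 would add resistance and that the acetyl group would partly compensate. It then guessed a figure for the barrier.

How long are the new bonds at the saddle point? The path runs in one stage, and the optimised structure has N8-C6 at 2.04 Å and N1-C5 at 2.29 Å at the transition state. On the N8-C6 distance, the forecast of 2.15 Å for N8-C6 came out 0.11 Å too long, which counts as a hit. The forecast of 2.35 Å for N1-C5 came out 0.06 Å too long, which counts as a hit.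

How far has each bond come? Charges are IAO charges and bond orders are Wiberg bond orders in the IAO basis, at B3LYP-D3(BJ)/def2-SVP. The structure carries an N8-C6 bond order of 0.39 at the transition state and an N1-C5 bond order of 0.27. N8-C6 has made 40% of its change in bond order, and N1-C5 has made 29% of its change in bond order. Of the two bonds drawn double in the reactants and single in the product, the calculation has an N8-N4 bond order of 1.41 and a C6-C5 bond order of 1.47. The blind forecast that N8-C6 would be further along than N1-C5 at the transition state has the numbers leaning in its favour: they put N8-C6 ahead, though not by enough on every measure for a firm call.

Where between reactants and product does this point lie? The two forming bonds have made 34% of their change in bond order on average at the transition state, and the saddle point is early.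

What does the climb to that point cost? Unless something else is named, barriers are counted from the complex of the two partners and given in electronic energy, in the gas phase, at ωB97M-V/def2-TZVP//B3LYP-D3(BJ)/def2-SVP. Bending each partner into shape comes at a price: the electronic distortion energy of partner A at B3LYP-D3(BJ)/def2-SVP in the gas phase, 19.1 kcal/mol, is larger than that of partner B, 8.6 kcal/mol. The bent partners then meet with an electronic interaction energy of -18.9 kcal/mol between the two distorted partners at the transition state at B3LYP-D3(BJ)/def2-SVP in the gas phase. The climb itself comes out as a 19.6 kcal/mol barrier in electronic energy above the complex of the two partners at ωB97M-V/def2-TZVP//B3LYP-D3(BJ)/def2-SVP in the gas phase. On the height, the blind forecast of 23.0 kcal/mol for the barrier in electronic energy above the complex of the two partners at ωB97M-V/def2-TZVP//B3LYP-D3(BJ)/def2-SVP in the gas phase came out 3.4 kcal/mol too high.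

Where does the step end? The path closes with a -25.3 kcal/mol reaction energy in electronic energy between the minima at the two ends of the path at ωB97M-V/def2-TZVP//B3LYP-D3(BJ)/def2-SVP in the gas phase.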